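`C/[N+:5]([CH2-:8])=[CH:7]/C#N.CCO[C:4]#[CH:6]`

Two new bonds have to be made here, C7-C6 and C8-C4, and no bond is broken outright. The two partners are `C/[N+:5]([CH2-:8])=[CH:7]/C#N` and `CCO[C:4]#[CH:6]`. In the first one N5 carries the positive charge, a methyl group and two carbon neighbours: C8, a methylene end drawn with the negative charge, and C7, which bears the cyano group. In the second one C4 carries the ethoxy group and C6 is the terminal carbon of the triple bond. The product is `CCO[C:4]1=[CH:6][C@H:7](C#N)[N:5](C)[CH2:8]1`, a ring of five atoms that contains the nitrogen. As drawn, C6-C4 drops to a double bond in that ring, and N5-C7 drops to a single bond. The formal charges of the starting material are gone in the product.

What is open from the drawings alone? How high is the climb? Where on the path does the transition state lie? And does the bond making happen in one go or in separate portions?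

Two conventions are needed to read the path. On the energies: unless something else is named, an energy here is an electronic energy at B3LYP-D3(BJ)/def2-SVP in the gas phase, and a barrier is counted from the complex of the two partners. On the bonds: bond orders are Wiberg bond orders in the IAO basis.

Start at the reactant end and look at the two gaps that have to close, the one between the cyano-bearing carbon and the terminal alkyne carbon, and the one between the methylene end and the ethoxy-bearing carbon. In the calculation, at 2% of the stretch of the path in which the bonds change the electronic energy at B3LYP-D3(BJ)/def2-SVP in the gas phase is 4.8 kcal/mol above the complex of the two partners, with C7-C6 at 2.87 Å (bond order 0.05), C8-C4 at 2.64 Å (0.07).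

The next thing to look for is the top of the hill. On the path, the transition state lies at 26% of the stretch of the path in which the bonds change. At that place the same two gaps are worth a look again: at 26% of the stretch of the path in which the bonds change the electronic energy at B3LYP-D3(BJ)/def2-SVP in the gas phase is 7.6 kcal/mol above the complex of the two partners, with C7-C6 at 2.66 Å (bond order 0.17), C8-C4 at 2.28 Å (0.25). As for its character, judged by how far the bond changes have come, the transition state is early.

Now the height itself. The path's own top corresponds to a barrier of 7.6 kcal/mol in electronic energy above the complex of the two partners at B3LYP-D3(BJ)/def2-SVP in the gas phase. A single-point check on the same geometries yields a barrier of 8.4 kcal/mol in electronic energy above the complex of the two partners at ωB97M-V/def2-TZVP//B3LYP-D3(BJ)/def2-SVP in the gas phase.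

Then there is the question of how the bond making is spread over the path. According to the computed bond orders, along the path the bonds change in one stage. Each new bond has its own midpoint. For the bond at the cyano-bearing carbon, C7-C6 reaches half of its change at 53% of the stretch of the path in which the bonds change. For the bond at the methylene end, C8-C4 reaches half of its change at 41% of that stretch.

Finally, move on toward the product side and check the two contacts and the energy once again, now that the ring is taking its shape: at 74% of the stretch of the path in which the bonds change the electronic energy at B3LYP-D3(BJ)/def2-SVP in the gas phase is 31.7 kcal/mol below the complex of the two partners, with C7-C6 at 2.10 Å (bond order 0.71), C8-C4 at 1.59 Å (0.92).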